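The reactant is an allyl vinyl sulfide: a sulfur atom joins an allyl group to a vinyl carbon that also bears a methoxy group and a terminal methylene. In the labelled drawing `CO[C:3]([S:4][CH2:8][CH:9]=[CH2:2])=[CH2:6]>>CO[C:3](=[S:4])[CH2:6][CH2:2][CH:9]=[CH2:8]` the product is a methyl thionoester with a butenyl chain. As drawn, one bond forms, C6-C2, and one bond breaks, S4-C8. The reacting atoms form a ring of six atoms at the transition state, in a chair shape.

Reactant end of the path, transition state, product end: in that order, the labelled atoms' IAO charges, at B3LYP-D3(BJ)/def2-SVP, in e: C6 -0.34, -0.29, -0.25; C3 0.09, 0.08, 0.14; S4 0.09, -0.07, -0.18; C8 -0.31, -0.25, -0.29; C9 -0.13, -0.15, -0.12; C2 -0.28, -0.24, -0.23. S4 is the sulfur atom, bridging the allyl methylene and the methoxy-bearing carbon in the reactant and standing as the thiocarbonyl end in the product; among the labelled atoms S4 has become more negative by 0.16 e on the way to the transition state, more than any other. Summed without regard to sign, the charge on the labelled atoms is smaller at the transition state than at either end of the path. Of the whole shift in charge on the labelled atoms about half lies before the transition state.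

Bond by bond, the Wiberg order (IAO basis, at B3LYP-D3(BJ)/def2-SVP) at the reactant end of the path, the transition state, the product end: C6-C2 0.00, 0.34, 0.98; S4-C8 0.95, 0.52, 0.00; C3-S4 1.01, 1.28, 1.71; C8-C9 1.05, 1.38, 1.97; C6-C3 1.85, 1.49, 1.00; C9-C2 1.95, 1.53, 1.03. The synchronicity at the transition state is 0.86: it is counted only over the bonds that form or break (C6-C2 and S4-C8), not over those that only change their order, and 1 would mean that all of them have gone through the same share of their change in bond order. Two of the changing bonds end at the sulfur atom, the one to the allyl methylene and the one to the methoxy-bearing carbon. The Wiberg orders of an atom's own changing bonds, summed at the reactant end of the path, then at the transition state, then at the product end: S4 (S4-C8 and C3-S4): 1.96, 1.80, 1.71, with a value at the transition state that is neither its lowest nor its highest by as much as 0.10. For the passage of the allyl group from sulfur to the methylene carbon the calculation finds a 23.7 kcal/mol barrier in electronic energy above the reactant at its lowest located minimum at ωB97M-V/def2-TZVP//B3LYP-D3(BJ)/def2-SVP in the gas phase.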